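On seeing the two structures, the forecaster thought of a five-membered ring closing in a single event. One molecule, `CC(=O)C#[N+][O-]`, carries a linear carbon-nitrogen-oxygen unit with formal charges on nitrogen and oxygen and an acetyl group on the carbon end. The other, `C=CN(C)C(C)=O`, has a terminal double bond whose inner carbon bears an amide nitrogen. In the labelled reaction `CC(=O)[C:3]#[N+:1][O-:2].CC(=O)N(C)[CH:9]=[CH2:6]>>CC(=O)N(C)[C@@H:9]1[O:2][N:1]=[C:3](C(C)=O)[CH2:6]1` the bond C3-C6 forms and the bond O2-C9 forms, and the product is a ring of five atoms as drawn.

The forecaster reasoned that the acetyl group would draw density away from C3 and make it the electrophilic end of its molecule. It reasoned that the amide nitrogen would push density into the double bond and make C6 the nucleophilic end. The contact between C6 and C3 was therefore expected to carry the main interaction, and C9 was expected to take up the positive charge left as C6 commits. From this the forecaster inferred that C3-C6 should be the tighter of the two contacts at the saddle point, while O2-C9 should still be long and weakly engaged. For the energy, the forecaster argued that the matched orbitals should keep the electronic climb small. It thought that joining two molecules and freezing the rotations of the acetyl and amide groups would add an entropic cost to the free energy. Since two pi bonds are exchanged for two sigma bonds, the forecaster expected a strongly exergonic reaction, and it concluded that the saddle point should lie near the reactant side.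

Now to the calculation, and to names: partner A is `CC(=O)[C:3]#[N+:1][O-:2]`, which bears N1, O2 and C3, and partner B is `[CH2:6]=[CH:9]N(C)C(C)=O`, which bears C6 and C9. The geometry of the saddle point comes before any energy. The carbon-carbon contact in the optimised structure is a C3-C6 distance of 2.22 Å at the transition state. The forecast of 2.15 Å for C3-C6 is 0.07 Å shorter than the calculated value and counts as a hit. The second contact, from oxygen to the nitrogen-bearing carbon, appears as an O2-C9 distance of 2.89 Å. For this length, the forecast of 2.60 Å for O2-C9 is 0.29 Å shorter than the calculated value. The end point of the path shows a C3-C6 distance of 1.50 Å at the product end of the path and an O2-C9 distance of 1.48 Å.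

How far have the bonds come by then? A convention is needed here: by bond order is meant the Wiberg bond order in the IAO basis, by charge the IAO charge, at B3LYP-D3(BJ)/def2-SVP. On that scale C3-C6 has made 25% of its change in bond order at the transition state, and O2-C9 has made 10% of its change in bond order. Over both contacts, the two forming bonds have made 17% of their change in bond order on average. Concerning the place of the saddle point on the path, the blind forecast that the transition state would be early holds: the transition state is early. The flow of charge between the molecules is also available: partner B has given up 0.15 e of charge at the transition state.

The height of the climb remains. Its convention reads as follows: energies are given in free energy (harmonic, 1 M) at ωB97M-V/def2-TZVP//B3LYP-D3(BJ)/def2-SVP in the gas phase, unless something else is named, and a barrier is counted from the separated molecules. The two sides of the reaction are separated by a -38.5 kcal/mol reaction energy in free energy (harmonic, 1 M) between the separate, relaxed molecules of the two sides at ωB97M-V/def2-TZVP//B3LYP-D3(BJ)/def2-SVP in the gas phase. At the geometry level alone the saddle point stands at a barrier of 0.7 kcal/mol in electronic energy above the separated molecules at B3LYP-D3(BJ)/def2-SVP in the gas phase. The quantity that was asked for comes out as a barrier of 17.3 kcal/mol in free energy (harmonic, 1 M) above the separated molecules at ωB97M-V/def2-TZVP//B3LYP-D3(BJ)/def2-SVP in the gas phase. As to that height, the blind forecast of 18.0 kcal/mol for the barrier in free energy (harmonic, 1 M) above the separated molecules at ωB97M-V/def2-TZVP//B3LYP-D3(BJ)/def2-SVP in the gas phase lies 0.7 kcal/mol over the calculated value and counts as a hit.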